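How far along its path does the saddle point of the step `C=CC[N:8]=[N+:7]=[N-:2].FC(F)(F)[C:4]#[CH:6]>>C=CC[n:8]1[n:7][n:2][cH:6][c:4]1C(F)(F)F` lie, and where does that place it among the steps of its class?

The bonds to be made are N8-C4 and N2-C6, and no bond breaks in this step. The step drawn here, read from left to right, is a 1,3-dipolar cycloaddition of an azide to an alkyne.

The azide is `C=CC[N:8]=[N+:7]=[N-:2]`. Its three nitrogen atoms form a chain, N8, N7 and N2, and the drawn structure puts a positive formal charge on the central N7 and a negative formal charge on the terminal N2. N8 is the nitrogen that bears the carbon chain, an allyl group, joined through its methylene carbon. The carbon-carbon double bond at the far end of that allyl group is drawn the same on both sides of the arrow, and none of its atoms carries a label.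

The alkyne is `[CH:6]#[C:4]C(F)(F)F`. Its two labelled carbon atoms, C4 and C6, are joined by the triple bond C4-C6. C4 bears the trifluoromethyl group, and C6 bears a hydrogen. The two ends of the alkyne therefore differ, and the drawing says which end goes to which nitrogen: N8 bonds to C4, the carbon with the trifluoromethyl group, and the terminal N2 bonds to C6, the carbon with the hydrogen.

The product is `C=CC[n:8]1[n:7][n:2][cH:6][c:4]1C(F)(F)F`, a five-membered ring of three nitrogen atoms and two carbon atoms, with no formal charges left in the drawing. Going round it, N8 is joined to N7, N7 to N2, N2 to C6, C6 to C4, and C4 back to N8. The new bonds N8-C4 and N2-C6 close this ring. In the product the allyl group on N8 and the trifluoromethyl group on C4 sit on neighbouring ring atoms, and the hydrogen stays on C6. N7 carries no substituent, and neither does N2.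

<br>
Counted from the complex of the two partners, the energies are electronic, at B3LYP-D3(BJ)/def2-SVP in the gas phase; how far a bond has come is measured by the share made of its change in Wiberg bond order from end to end of the path. 14.9 kcal/mol is the barrier, -73.2 kcal/mol the reaction energy. The saddle point has N8-C4 at 2.15 Å (bond order 0.28) and N2-C6 at 2.19 Å (bond order 0.30). On the mean the two forming bonds have come 22% of their way at the saddle point; the 145 steps of its class computed alike show a median of 22%, eight of ten between 21% and 24%: this step lies at that median. Up to a reaction energy of -66.6 kcal/mol, their median, these steps make up the more downhill half, with saddle points at a median of 21%; the other half at 22%: within a point of each other: in this class the two halves do not part; this step is of the more downhill half. Its class beside two others computed alike, in the order of their median reaction energies; each gives that median and the median of how far the bonds have come at the saddle points: this step's class, 145 steps: -66.6 kcal/mol, 22%; a transfer of two hydrogens from formic acid to an imine, drawn as one step, 37 steps: -17.3 kcal/mol, 50%; a cheletropic loss of sulfur dioxide from a 3-sulfolene to a diene, 408 steps: +1.1 kcal/mol, 54%. Within 2 points of the median of this step's class: there lie eight of ten or more of its steps, and so much a next step of the class has to allow for. At the more reliable ωB97M-V/def2-TZVP the median reaction energy for the cheletropic loss of sulfur dioxide from a 3-sulfolene to a diene would be about +14 kcal/mol in place of +1.1 kcal/mol.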